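How high is the barrier to turning this amide, and what does the molecule do on the way up? We start at the board with the drawing: `[CH2:5]1[C@H](C[CH2:3][N:6]1[C:7](=[O:1])[c:4]1[cH:2]c(C(C)C)on1)c1nc(cc(-c2cn(nc2)C)c1)C`

The carbonyl carbon C7 carries O1, holds an isoxazole through C4, and is bonded to N6, the nitrogen of a pyrrolidine. What happens here is a turn about the carbon-nitrogen bond in a tertiary amide. We watch the pyrrolidine and the acyl group swing against each other about C7-N6, with both rings staying whole. On the isoxazole, C2 is the ring carbon bonded to C4, and an isopropyl group sits on the ring carbon between C2 and the ring oxygen. On N6 sit the methylene groups C3 and C5. C5 is bonded to the ring carbon that holds a methylpyridine, and that pyridine also bears a methylpyrazole; C3 is bonded to a plain ring methylene. Behind both energies and geometries stands OrbMol v2 (a neural network potential).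

The drawing leaves several things open. Which ring carbon faces O1 at each end of the turn? How far does C7-N6 stretch on the way up? Does N6 stay flat or fold? How does the isoxazole sit against the carbonyl? Do the ends lie level?

We begin with the ring carbons on N6. C3 and C5 trade places: C3 is on the side of O1 before the turn, C5 after the turn. The torsion angle O1-C7-N6-C3 is about 0° before the turn, 62° at the saddle and about 175° after the turn. The torsion angle O1-C7-N6-C5 reads -63° in the transition state, against about -175° before the turn and about 5° after the turn. At the transition state both groups on N6 lean toward O1, one on each face of the carbonyl plane.

Now we look at the nitrogen and its bond to the carbonyl. At the saddle point C7-N6 is 1.42 Å; it is 1.34 Å before the turn and 1.34 Å after the turn. The total of the bond angles around N6 moves from 360° through about 335° in the transition state to 360°.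

We move across to the acyl end. Before the turn C7-O1 is 1.22 Å, at the transition state 1.21 Å, after the turn 1.23 Å. Before the turn C7-C4 is 1.50 Å, at the transition state 1.49 Å, after the turn 1.50 Å. Before the turn the departure from flat about C7-C4 is about 15°, at the saddle point about 0°, after the turn about 10°.

That completes the path we followed. Only one of the two ways over the top was computed.

Now we turn to the numbers on the board. The measure is gas-phase electronic energy, from the starting form, save where noted. The path demands a climb of 20.1 kcal/mol in electronic energy to the saddle point, and the free energy profile gives a barrier of 19.9 kcal/mol in free energy at 298 K, low modes after Grimme. The path was traced from one starting conformer.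

We now read across the whole turn. The end lies at 0.1 kcal/mol in electronic energy against the start, which counts as level. In free energy at 298 K, end minus start is -0.5 kcal/mol.

One line about the origin of these numbers closes the board. The potential approximates ωB97M-V/def2-TZVPD.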